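What sits where, from the drawings of `Clc1cccc([N:9]=[N+:4]=[N-:5])c1` and `COC[C:6]#[CH:3]`. N9 carries the chlorophenyl ring, with the chlorine meta to N9. N4, in the middle of the chain, has the formal plus charge. N5, at the end of the chain, has the formal minus charge and no substituent. C6 bears the methoxymethyl group through its methylene carbon, and C3 bears just a hydrogen.

Two bonds form on either path, and each product is a five-membered ring of three nitrogens and two carbons. The fork is the way the alkyne is turned against the azide. One path, the substituted carbon at terminal nitrogen, is `Clc1cccc([N:9]=[N+:4]=[N-:5])c1.COC[C:6]#[CH:3]>>COC[c:6]1[n:5][n:4][n:9](-c2cccc(Cl)c2)[cH:3]1`. Here N9-C3 forms and N5-C6 forms, giving `COC[c:6]1[cH:3][n:9](-c2cccc(Cl)c2)[n:4][n:5]1`. In that ring C3 stands between N9 and C6. The aryl ring and the methoxymethyl group sit on ring atoms that are not neighbours. The rival path, the substituted carbon at substituted nitrogen, is `Clc1cccc([N:9]=[N+:4]=[N-:5])c1.COC[C:6]#[CH:3]>>COC[c:6]1[n:9](-c2cccc(Cl)c2)[n:4][n:5][cH:3]1`. Here N9-C6 forms and N5-C3 forms, giving `COC[c:6]1[cH:3][n:5][n:4][n:9]1-c1cccc(Cl)c1`. In that ring N9 and C6 are bonded to each other, and the two groups stand on neighbouring atoms. N4 takes part in neither new bond on either path.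

From these drawings the forecaster reasoned that the electronic bias would be weak, because neither partner had a strongly polarizing group. The forecaster expected that the alkyne would be nearly symmetric electronically. It thought that the chlorine would pull a little density from N9. The forecaster reasoned that the balance would tip on the room the two groups need. It expected that they would sit side by side on neighbouring ring positions if C6 joined N9, and that the aryl ring would twist to make room. On the other path the two groups should stay across the ring from each other. The forecaster expected that the path with the substituted carbon at the terminal nitrogen would have the lower barrier. It reasoned that the weak electronic push and the modest size of the ether group would limit the gap between the two barriers.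

Unless something else is named, barriers are counted from the separated molecules and given in electronic energy, in the gas phase, at ωB97M-V/def2-TZVP//B3LYP-D3(BJ)/def2-SVP. The blind forecast that the substituted carbon at terminal nitrogen path would have the lower barrier does not hold: the barrier in electronic energy above the separated molecules at ωB97M-V/def2-TZVP//B3LYP-D3(BJ)/def2-SVP in the gas phase on the substituted carbon at substituted nitrogen path, 17.4 kcal/mol, is lower than that on the substituted carbon at terminal nitrogen path, 18.7 kcal/mol. As to the size of the gap, the blind forecast of 1.5 kcal/mol for the gap by which the substituted carbon at terminal nitrogen path would lie below the other, both barriers taken in electronic energy above the separated molecules at ωB97M-V/def2-TZVP//B3LYP-D3(BJ)/def2-SVP in the gas phase, came out 2.8 kcal/mol too large.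

In the calculation, the barrier in electronic energy above the separated molecules at ωB97M-V/def2-TZVP//B3LYP-D3(BJ)/def2-SVP in the gas phase of the substituted carbon at terminal nitrogen path lies 1.3 kcal/mol above that of the substituted carbon at substituted nitrogen path. The substituted carbon at substituted nitrogen path is favoured over the substituted carbon at terminal nitrogen path, of the paths computed.

Next question: how far have the new bonds come at each saddle point? The bond orders are of Wiberg's kind, in the IAO basis, at B3LYP-D3(BJ)/def2-SVP. Take one path at a time. N9-C3 has covered 21% of the way to its product bond order at the transition state of the substituted carbon at terminal nitrogen path, and N5-C6 has covered 23% of the way to its product bond order. At the transition state of the substituted carbon at terminal nitrogen path, N5-C6 and N9-C3 are about equally far along. The pair of new bonds on the rival path comes next. N9-C6 has covered 20% of the way to its product bond order at the transition state of the substituted carbon at substituted nitrogen path, and N5-C3 has covered 25% of the way to its product bond order.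

Now the two saddle points side by side, starting with the mean progress. The mean share of their change in bond order that the two forming bonds have made at the transition state of the substituted carbon at substituted nitrogen path, 23%, and that at the transition state of the substituted carbon at terminal nitrogen path, 22%, are about the same. The transition state is early in both paths. How even is the pair of new bonds at each saddle point? The synchronicity at the transition state of the substituted carbon at substituted nitrogen path, 0.88, is smaller than that at the transition state of the substituted carbon at terminal nitrogen path, 0.96.

What about the far ends of the paths, the products? The reaction energy in electronic energy between the separate, relaxed molecules of the two sides at ωB97M-V/def2-TZVP//B3LYP-D3(BJ)/def2-SVP in the gas phase on the substituted carbon at substituted nitrogen path, -73.3 kcal/mol, and that on the substituted carbon at terminal nitrogen path, -72.7 kcal/mol, are about the same. One last check for these notes is the pair of barriers at the level of the geometries. The barrier in electronic energy above the separated molecules at B3LYP-D3(BJ)/def2-SVP in the gas phase on the substituted carbon at substituted nitrogen path, 9.8 kcal/mol, is lower than that on the substituted carbon at terminal nitrogen path, 12.8 kcal/mol.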